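Begin at the reactant end of the path, before any bond has started to change. There the molecule is one open chain, `O=C[C:7](CCC/[CH:3]=[CH:5]/[CH:9]=[CH2:1])=[CH2:2]`. Nothing enters or leaves in this step, and the reaction as drawn is `O=C[C:7](CCC/[CH:3]=[CH:5]/[CH:9]=[CH2:1])=[CH2:2]>>O=C[C@@:7]12CCC[C@@H:3]1[CH:5]=[CH:9][CH2:1][CH2:2]2`, with the bicyclic product `O=C[C@]12CCC=C[C@H]1CCC2` at its far end. The step drawn here, read from left to right, is an intramolecular Diels-Alder reaction.

Read along the chain, the reactant has two distinct ends. One end holds a conjugated pair of double bonds, C1-C9 and C3-C5, linked through the C5-C9 single bond. C1 is a terminal methylene carbon, while C3, C5 and C9 each carry one hydrogen. The other end holds a further carbon-carbon double bond, C2-C7, in which C2 is also a terminal methylene carbon. C7 carries no hydrogen, and the formyl group stands directly on it, so the carbonyl group is conjugated with C2-C7 as drawn. Three methylene groups link C7 to C3, and that tether bears no substituent. C1, C2, C5 and C9 bear nothing except hydrogen.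

Two bonds form in this step. C1-C2 forms between the two methylene ends, and C3-C7 forms between the two carbons that hold the tether. Three bonds change from double to single: C1-C9 drops to a single bond, C3-C5 drops to a single bond, and C2-C7 drops to a single bond. C5-C9 rises to a double bond. No bond breaks outright, and the atoms of the chain all stay connected as they were.

The drawn product has two fused rings. The six-membered ring runs through C1, C2, C7, C3, C5 and C9, and its one carbon-carbon double bond is C5-C9. The five-membered ring consists of C3, C7 and the three methylene groups of the tether, and the two rings share the C3-C7 bond. C7 is now a quaternary carbon that still bears the formyl group, and C3 keeps its hydrogen. The product is drawn as one stereoisomer, with the configuration specified at both C3 and C7. At the saddle point between the two ends, the shape is cis, and the carbonyl group is s-cis to the C2-C7 double bond.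

A bond's progress is the share made of its change in Wiberg bond order from end to end of the path; the energies, electronic, in the gas phase, at B3LYP-D3(BJ)/def2-SVP, count from the minimum at the reactant end of the path. This step's barrier is 14.2 kcal/mol and its reaction energy -36.4 kcal/mol. The saddle point in numbers: C1-C2 2.08 Å (bond order 0.46) and C3-C7 2.52 Å (bond order 0.20). At the saddle point the two forming bonds have come 33% of their way on the mean; its class, 166 steps computed alike, has a median of 35%, with eight of ten from 33% to 38%: this step lies at the lower edge of that span, within a point of its end. Of these steps the half with a reaction energy of -36.3 kcal/mol or under has its saddle points at a median of 34%, the other half at 37%: in this class the bonds have come less far at the saddle points of the more downhill steps; this step is of the more downhill half. Its class beside two others computed alike, in the order of their median reaction energies; each gives that median and the median of how far the bonds have come at the saddle points: this step's class, 166 steps: -36.3 kcal/mol, 35%; a propargyl Claisen-type [3,3]-sigmatropic rearrangement to an allene, 120 steps: -24.9 kcal/mol, 38%; a cheletropic loss of carbon monoxide from a cyclic ketone to a diene, 333 steps: +28.4 kcal/mol, 58%. On a next step of this step's class allow for 3 points to either side of the class's median: eight of ten or more of its steps lie within that; less far the more downhill that next step is.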